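What does "the barrier" of this step mean, when one saddle point can carry so many numbers?

Start with the drawing and see what sits where: `c1ccc(C/[CH:2]=[S+:6]/[O-:1])cc1.CC(=O)[C:7]#[CH:3]>>CC(=O)[C:7]1=[CH:3][C@@H:2](Cc2ccccc2)[S:6][O:1]1`. On the left, a benzyl group sits on C2, which also carries one hydrogen. C2 is bound to S6, and S6 is bound to O1. S6 bears the formal positive charge and O1 the formal negative one. In the partner, an acetyl group sits on C7, and C3 is the far end of the triple bond, with one hydrogen.

The step drawn here, read from left to right, is a 1,3-dipolar cycloaddition of a sulfine (a thiocarbonyl oxide) to an alkyne.

C2-C3 and O1-C7 are the two new bonds, and C2-S6 drops to a single bond. The product holds a five-membered ring of O1, S6, C2, C3 and C7, with C3 and C7 joined by a double bond.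

What might a reader guess from this alone? The forecaster reasoned that the ketone on C7 would be the main accelerating feature. The forecaster expected a cost as well, since the alkyne would have to bend at both carbons. For the whole step, the forecaster reasoned that two pi bonds would be traded for two new sigma bonds. It thought that the weak sulfur-oxygen single bond would temper the gain. It concluded that the step should still run downhill.

Now we need a number, and with it a convention: unless something else is named, an energy here is an electronic energy at ωB97M-V/def2-TZVP on geometries from B3LYP-D3(BJ)/def2-SVP in the gas phase, and a barrier is counted from the separated molecules. The climb itself comes to a barrier of 16.8 kcal/mol in electronic energy above the separated molecules at ωB97M-V/def2-TZVP//B3LYP-D3(BJ)/def2-SVP in the gas phase. On the height of that climb, the blind forecast of 14.0 kcal/mol for the barrier in electronic energy above the separated molecules at ωB97M-V/def2-TZVP//B3LYP-D3(BJ)/def2-SVP in the gas phase came out 2.8 kcal/mol too low.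

Now walk from one kind of energy to the next, always for this one saddle point. Zero-point energy comes first, giving a barrier of 17.7 kcal/mol in electronic energy with zero-point energy above the separated molecules at ωB97M-V/def2-TZVP//B3LYP-D3(BJ)/def2-SVP in the gas phase. Enthalpy then gives a barrier of 17.3 kcal/mol in enthalpy above the separated molecules at ωB97M-V/def2-TZVP//B3LYP-D3(BJ)/def2-SVP in the gas phase. Free energy brings a barrier of 30.3 kcal/mol in free energy (harmonic, 1 atm) above the separated molecules at ωB97M-V/def2-TZVP//B3LYP-D3(BJ)/def2-SVP in the gas phase. Going from electronic energy to free energy (harmonic, 1 atm) at B3LYP-D3(BJ)/def2-SVP in the gas phase raises the barrier, counted from the separated molecules, by 13.5 kcal/mol. Treating the low modes after Grimme gives a barrier of 31.4 kcal/mol in free energy (low modes after Grimme, 1 atm) above the separated molecules at ωB97M-V/def2-TZVP//B3LYP-D3(BJ)/def2-SVP in the gas phase.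

A standard state for dissolved species is the fixed concentration to which every free energy of those species is referred. On that footing the harmonic treatment gives a barrier of 28.4 kcal/mol in free energy (harmonic, 1 M) above the separated molecules at ωB97M-V/def2-TZVP//B3LYP-D3(BJ)/def2-SVP in the gas phase. The low modes after Grimme then give a barrier of 29.5 kcal/mol in free energy (low modes after Grimme, 1 M) above the separated molecules at ωB97M-V/def2-TZVP//B3LYP-D3(BJ)/def2-SVP in the gas phase.

Next, the method changes. Keeping the structures of the saddle point and of the minima on both sides as B3LYP-D3(BJ)/def2-SVP gave them, the barrier in electronic energy above the separated molecules in the gas phase is 5.9 kcal/mol at B3LYP-D3(BJ)/def2-SVP, 9.8 kcal/mol at M06-2X/6-31G(d), 18.5 kcal/mol at ωB97X-D/def2-TZVP and 16.8 kcal/mol at ωB97M-V/def2-TZVP. Turning to the shifts, set against B3LYP-D3(BJ)/def2-SVP, M06-2X/6-31G(d)//B3LYP-D3(BJ)/def2-SVP raises the barrier, counted from the separated molecules, by 3.9 kcal/mol, both in electronic energy in the gas phase. Likewise, set against B3LYP-D3(BJ)/def2-SVP, ωB97X-D/def2-TZVP//B3LYP-D3(BJ)/def2-SVP raises the barrier, counted from the separated molecules, by 12.7 kcal/mol, both in electronic energy in the gas phase.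

Solvent comes last, beginning with acetonitrile: going from the gas phase to a conductor-like polarizable continuum model of acetonitrile at B3LYP-D3(BJ)/def2-SVP, in electronic energy, raises the barrier, counted from the separated molecules, by 2.5 kcal/mol. The second model runs this way: going from the gas phase to the SMD (solvation model based on density) continuum model of acetonitrile at B3LYP-D3(BJ)/def2-SVP, in electronic energy, raises the barrier, counted from the separated molecules, by 2.0 kcal/mol. For toluene, going from the gas phase to a conductor-like polarizable continuum model of toluene at B3LYP-D3(BJ)/def2-SVP, in electronic energy, raises the barrier, counted from the separated molecules, by 1.4 kcal/mol. With its second model, going from the gas phase to the SMD (solvation model based on density) continuum model of toluene at B3LYP-D3(BJ)/def2-SVP, in electronic energy, raises the barrier, counted from the separated molecules, by 1.4 kcal/mol.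

Where does the step lead? The separated sides show a reaction energy in electronic energy between the separate, relaxed molecules of the two sides at ωB97M-V/def2-TZVP//B3LYP-D3(BJ)/def2-SVP in the gas phase that comes to -57.6 kcal/mol. The blind forecast of -32.0 kcal/mol for the reaction energy in electronic energy between the separate, relaxed molecules of the two sides at ωB97M-V/def2-TZVP//B3LYP-D3(BJ)/def2-SVP in the gas phase came out 25.6 kcal/mol too high. The path has a reaction energy in electronic energy between the minima at the two ends of the path at ωB97M-V/def2-TZVP//B3LYP-D3(BJ)/def2-SVP in the gas phase that comes to -48.9 kcal/mol. It also has a reaction energy in electronic energy between the minima at the two ends of the path at B3LYP-D3(BJ)/def2-SVP in the gas phase that comes to -58.4 kcal/mol.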